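How much does it cost to stitch these two small molecules into one ring? The step as drawn is `c1ccc([CH:9]=[N+:7]=[N-:2])cc1.[CH2:6]=[S:8]>>c1ccc([C@H:9]2[N:7]=[N:2][CH2:6][S:8]2)cc1`. The step drawn here, read from left to right, is a 1,3-dipolar cycloaddition of a diazo compound to a thiocarbonyl group. Partner A is `[N-:2]=[N+:7]=[CH:9]c1ccccc1`, which bears N2, N7 and C9, and partner B is `[CH2:6]=[S:8]`, which bears C6 and S8.

Start with the drawing. C9 carries the phenyl group and one hydrogen, and it stands at the end of the chain C9, N7, N2. C6 carries two hydrogens and is double-bonded to S8. In the product C9 is bonded to S8 and N2 is bonded to C6, and these are the two bonds that form. The new ring has five members: C9, N7, N2, C6 and S8. C9-N7 drops to a single bond, and S8-C6 drops to a single bond. N2-N7 is drawn double on both sides.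

That leaves several things open. How far has each new bond come when the top of the climb is reached? Which partner hands over electrons, and which one pays for the bending?

In the optimised transition state the forming bonds span 2.52 Å for C9-S8 and 2.19 Å for N2-C6 at the transition state. The finished ring holds C9-S8 at 1.86 Å at the product end of the path and N2-C6 at 1.47 Å. Bond orders are Wiberg bond orders in the IAO basis and charges are IAO charges, at B3LYP-D3(BJ)/def2-SVP. On that count the new bonds show a C9-S8 bond order of 0.29 at the transition state and an N2-C6 bond order of 0.34. C9-S8 has made 27% of its change in bond order, and N2-C6 has made 29% of its change in bond order. N2-C6 and C9-S8 are about equally far along at the transition state. The saddle point is early, and along the path the bonds change in one stage.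

And the bonds present from the start? The saddle point has a C9-N7 bond order of 1.31 at the transition state, an S8-C6 bond order of 1.61 and an N2-N7 bond order of 2.27.

Which way does charge move as the partners meet? Partner A has given up 0.19 e of charge at the transition state. On the orbital side, the gap from the HOMO of partner B to the LUMO of partner A at B3LYP-D3(BJ)/def2-SVP, 4.6 eV, is larger than the gap from the HOMO of partner A to the LUMO of partner B at B3LYP-D3(BJ)/def2-SVP, 3.1 eV.

Now the energies. Unless something else is named, an energy here is a free energy (low modes after Grimme, 1 atm) at ωB97M-V/def2-TZVP on geometries from B3LYP-D3(BJ)/def2-SVP in the gas phase, and a barrier is counted from the separated molecules.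

What does it cost to bend each partner into its shape at the saddle point? The electronic distortion energy of partner B at B3LYP-D3(BJ)/def2-SVP in the gas phase, 2.9 kcal/mol, is smaller than that of partner A, 12.6 kcal/mol. For the contact itself, the calculation has an electronic interaction energy of -17.9 kcal/mol between the two distorted partners at the transition state at B3LYP-D3(BJ)/def2-SVP in the gas phase.

How high, then, is the climb? The calculation arrives at a barrier in free energy (low modes after Grimme, 1 atm) above the separated molecules at ωB97M-V/def2-TZVP//B3LYP-D3(BJ)/def2-SVP in the gas phase that comes to 14.2 kcal/mol.

Where does the step end? The ring side comes with a -21.4 kcal/mol reaction energy in free energy (low modes after Grimme, 1 atm) between the separate, relaxed molecules of the two sides at ωB97M-V/def2-TZVP//B3LYP-D3(BJ)/def2-SVP in the gas phase.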